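Read the left side of `CC(C)C[C-:6]([CH:3]=[CH2:8])[N+:9]#[C:1]C>>CC(C)C[C:6]1=[CH:3][CH2:8][C:1](C)=[N:9]1` outward from C6. C6 holds the formal negative charge and bears an isobutyl group, a vinyl group made up of C3 and C8, and N9. N9 holds the formal positive charge and is joined by a triple bond to C1, and C1 carries a methyl group. The step drawn here, read from left to right, is a 1,5-electrocyclisation of a C-vinyl nitrile ylide.

One molecule goes in and one comes out, so reactant and product are isomers. All the bond changes lie along one open chain of five atoms: C8, C3, C6, N9 and C1. One end of that chain is C8, a terminal methylene carbon with two hydrogens. The other end is C1, which has the methyl group as its only substituent. In between, C3 carries a single hydrogen and C6 carries none. The isobutyl group and the methyl group take no part in the bond changes; they are simply carried along on C6 and C1.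

The new bond C1-C8 forms and joins the two ends of the chain. C3-C8 drops to a single bond, and C6-C3 rises to a double bond. The carbon-nitrogen triple bond is drawn as a double bond on the right, and both formal charges are gone from the drawing. What results is a neutral five-membered ring of four carbons and one nitrogen, in which C8 is a ring methylene carbon bonded to C1.

Counted from the reactant at its lowest located minimum: electronic energies, gas phase, geometries from B3LYP-D3(BJ)/def2-SVP throughout. Between B3LYP/def2-SVP and B3LYP-D3(BJ)/def2-SVP this step's barrier moves by -0.5 kcal/mol: from 13.5 kcal/mol to 13.0 kcal/mol. Among the 39 steps of its class computed alike the median move is -0.8 kcal/mol; between -1.5 kcal/mol and -0.2 kcal/mol lie eight of ten: this step lies inside that span. What to allow for on a next step of this class computed alike: 0.7 kcal/mol around the barrier at B3LYP/def2-SVP with the class's median added, as in eight of ten or more of these steps. For this step too the sum came within the allowance: 12.7 kcal/mol, 0.3 kcal/mol from its barrier at B3LYP-D3(BJ)/def2-SVP; with nothing added the two barriers lie 0.5 kcal/mol apart; this step is one of the 39 steps counted.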